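Student: How high is the barrier for `n12c(c(C3CC3)cc(c2=O)C(=O)O)c(C)c(N2C[C@H]([C@H](C)C2)[N:7](CCC[CH2:1][Br:2])C)c(F)c1>>c1(F)cn2c(=O)c(cc(c2c(C)c1N1C[C@H]([C@H](C)C1)[N+:7]1([CH2:1]CCC1)C)C1CC1)C(O)=O.[Br-:2]`, and how long are the two changing bonds at its transition state?

Tutor: The forecaster's first thought was that the lone pair on N7 would attack C1 from the back side and expel bromide. In kind, the step is a displacement of bromide by an amine of the same chain, which closes a ring. Let us look at the drawing with care before we go on. In the reactant, N7 carries a methyl group and a chain of four carbons that ends in C1, and C1 bears Br2. In the product, N7 has a formal positive charge and bromide stands apart as an anion. The product also has a new five-membered ring.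

Now take the reasoning of someone who had only these structures. The forecaster reasoned that charge would separate, since a neutral molecule would become a cation and a bromide anion. The forecaster thought that only the attraction within the ion pair and the polarisable ring framework would stabilise that charge. It expected a high barrier for that reason. The forecaster judged the tether well suited to this ring closure. It thought bromide a good leaving group and the nitrogen fairly basic, and these should bring the barrier down. The forecaster argued that the groups on the nitrogen would hinder the attack. The short tether should also prevent a perfectly linear arrangement of nitrogen, carbon and bromine, at some cost in energy.

For the geometry, the forecaster pictured a late transition state with much of the charge on the leaving bromine. It expected the carbon-bromine bond to be strongly stretched there. The forming nitrogen-carbon bond should stay longer than in the product, with the ring constraint keeping it fairly short.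

Now to the calculation. Behind energies and geometries stands OrbMol v2, a neural network potential. Throughout, the zero is the reactant-side minimum, with gas-phase electronic energy, if nothing else is said. Your first question was the height, and the calculation arrives at a 26.9 kcal/mol barrier. The blind forecast of 23.0 kcal/mol for the barrier ended up 3.9 kcal/mol too low. For the step as a whole, the two sides are separated by a reaction energy of 0.4 kcal/mol, from the first minimum to the last, the products lying together as an ion pair. The path began from one starting conformer.

Your second question was the geometry, and a word on bonding comes with it. Here GFN2-xTB provided the bond orders, of Wiberg's kind. The saddle point shows a bond order of 0.36 for N7-C1 in the transition state and a bond order of 0.51 for C1-Br2.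

Take the bond that breaks. The optimised structures show a C1-Br2 separation of 1.95 Å at the reactant end and a C1-Br2 distance of 2.54 Å in the transition state. The forecast of 2.58 Å for C1-Br2 proved 0.04 Å too long.

Last comes the bond that closes the ring. Here the optimised structures show N7-C1 at 1.54 Å at the path's product end and an N7-C1 distance of 1.98 Å at the transition state. The forecast of 2.11 Å for N7-C1 was 0.13 Å too long. The potential approximates ωB97M-V in def2-TZVPD. The reaction energy is uphill only because nothing solvates the ions in the gas phase: in a polar solvent such a ring closure runs downhill, to the ammonium salt.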